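The bonds to be made and broken are read off the labelled reaction `[CH:4]#[N+:9][CH2-:2].CC[C:5]#[C:6]C(=O)OC>>CC[C:5]1=[C:6](C(=O)OC)[CH2:2][N:9]=[CH:4]1`. The step drawn here, read from left to right, is a 1,3-dipolar cycloaddition of a nitrile ylide to an alkyne. C4-C5 and C2-C6 are the two bonds that form. C5-C6, the triple bond of the alkyne, drops to a double bond. N9-C2 is drawn as a single bond on both sides of the arrow. No bond breaks outright in this step. The ylide `[CH:4]#[N+:9][CH2-:2]` is a chain of three heavy atoms. C4 stands at one end, carries one hydrogen and is joined to N9 by a triple bond. N9 stands in the middle with a formal positive charge and bears no hydrogen. C2 stands at the other end as a methylene carbon with a formal negative charge. The alkyne `CC[C:5]#[C:6]C(=O)OC` carries a substituent at each of its two carbons: C5 bears an ethyl group, and C6 bears a methyl ester group, attached through the carbonyl carbon of the ester. Neither alkyne carbon bears a hydrogen. The pairing as drawn joins C4, the ylide end with the single hydrogen, to C5, the carbon with the ethyl group, and joins C2, the methylene end, to C6, the carbon with the ester group. The product `CC[C:5]1=[C:6](C(=O)OC)[CH2:2][N:9]=[CH:4]1` is neutral at every atom as drawn, and its new ring of five atoms holds C4, C5, C6, C2 and N9, with a double bond joining N9 and C4. Geometries from B3LYP-D3(BJ)/def2-SVP; on them electronic energies in the gas phase, barriers from the separated molecules. From B3LYP-D3(BJ)/def2-SVP to B3LYP-D3(BJ)/def2-TZVP this step's barrier goes from 2.2 kcal/mol to 3.8 kcal/mol: by +1.6 kcal/mol. In its class, 50 steps computed alike, the same change comes to +1.6 kcal/mol in the median and to between +1.3 kcal/mol and +2.2 kcal/mol in eight of ten: this step lies inside that span. The barrier at B3LYP-D3(BJ)/def2-SVP with the class's median added came within 0.6 kcal/mol of the barrier at B3LYP-D3(BJ)/def2-TZVP in eight of ten or more of these steps: allow for as much on a next step of the class. On this step itself 2.2 kcal/mol with the median added gives 3.8 kcal/mol, 0.0 kcal/mol from the 3.8 kcal/mol at B3LYP-D3(BJ)/def2-TZVP: within that allowance; taken as it is, the barrier at B3LYP-D3(BJ)/def2-SVP misses that at B3LYP-D3(BJ)/def2-TZVP by 1.6 kcal/mol; this step is itself among the 50 steps counted.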